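Of the bonds to be made and broken in `CC(C)[C:8]([CH:6]=[CH2:5])=[N+:3]=[N-:1]>>CC(C)[C:8]1=[CH:6][CH2:5][N:1]=[N:3]1`, the drawing marks one: C5-N1 forms, and no bond is lost. The step drawn here, read from left to right, is a 1,5-electrocyclisation of a vinyldiazo compound to a 3H-pyrazole. The reactant is an open-chain diazo compound. Its diazo carbon C8 is double-bonded to N3, which bears the formal positive charge, and N3 is joined to the terminal N1, which bears the formal negative charge. C8 also carries an isopropyl group and a vinyl group, in which C6 holds one hydrogen and the terminal C5 holds two. The product is a neutral five-membered ring of three carbons and two nitrogens. The new bond C5-N1 closes it, joining the methylene end to the terminal nitrogen. C6-C8 rises to a double bond, while C5-C6 and C8-N3 each drop to a single bond. The formal charges on N3 and N1 are gone. Each reaction energy is taken between the reactant and the product, each at its lowest located minimum; the two levels differ in how the energy is computed, not in the structures: the geometries are those of B3LYP-D3(BJ)/def2-SVP; the comparison is of electronic energies in the gas phase. This step's reaction energy reads -8.3 kcal/mol at B3LYP-D3(BJ)/def2-SVP and -16.4 kcal/mol at ωB97M-V/def2-TZVP: a shift of -8.1 kcal/mol. Within the class, over 97 counted steps, the shift has a median of -6.7 kcal/mol, eight of ten from -7.8 kcal/mol to -5.7 kcal/mol; this step is among those counted and lies under that span. As to a further step of the class, the reaction energy at ωB97M-V/def2-TZVP is estimated as the one at B3LYP-D3(BJ)/def2-SVP less 6.7 kcal/mol, give or take 1.1 kcal/mol, as far as that span reaches from the median; it is the shift's spread that the margin measures: how near either level comes to the true value is another matter. Applied to this step, the rule turns -8.3 kcal/mol into -15.0 kcal/mol (less 6.7 kcal/mol); at ωB97M-V/def2-TZVP the calculation gives -16.4 kcal/mol; the two values lie 1.4 kcal/mol apart, outside the margin.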